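`F/[C:7]([C:2](c1ccccc1)=[CH2:3])=[CH:4]/[CH3:6]`

Note to self, read the structures before anything else. C2 carries the phenyl ring and C7 carries the fluorine, and these two carbons are bonded to each other in the middle of the chain. C3 is a bare methylene end on C2. C6 is a methyl carbon on C4, and C4 holds one hydrogen of its own. Written out, the step is `F/[C:7]([C:2](c1ccccc1)=[CH2:3])=[CH:4]/[CH3:6]>>F/[C:7](=[C:2](\c1ccccc1)[CH3:3])[CH:4]=[CH2:6]`.

As drawn, from left to right, this step is a [1,5]-sigmatropic hydrogen shift.

The bonds marked for change are easy to name: H6-C6 breaks and H6-C3 forms. As drawn, C6-C4 rises to a double bond and C7-C2 rises to a double bond. C4-C7 drops to a single bond, and C2-C3 drops to a single bond.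

Height first. The forecaster reasoned that the barrier would come from partly breaking a carbon-hydrogen bond while the pi system reorganizes. The forecaster argued that the phenyl group on C2 and the fluorine on C7 would only modulate this. It expected a further conformational cost, counted against the extended reactant.

Then the energy of the step. The forecaster reasoned that the count of alkyl substitution would stay the same across the step. It expected conjugation to be kept on both sides. The forecaster thought that a twisted phenyl ring in the product would offset part of the gain from the more substituted central bond. The forecaster concluded that the step would be close to thermoneutral and slightly downhill.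

Here the level is ωB97M-V/def2-TZVP//B3LYP-D3(BJ)/def2-SVP in the gas phase, energies are told in electronic energy and a barrier is measured from the reactant at its lowest located minimum, save where something else is named. The calculation gives a barrier of 38.6 kcal/mol at ωB97M-V/def2-TZVP//B3LYP-D3(BJ)/def2-SVP in the gas phase, in electronic energy, above the reactant at its lowest located minimum. On the height of the climb, the blind forecast of 37.0 kcal/mol for the barrier in electronic energy above the reactant at its lowest located minimum at ωB97M-V/def2-TZVP//B3LYP-D3(BJ)/def2-SVP in the gas phase turned out 1.6 kcal/mol too low, which counts as a hit.

Now the same saddle point in other kinds of energy. Next in line comes a barrier of 35.9 kcal/mol at ωB97M-V/def2-TZVP//B3LYP-D3(BJ)/def2-SVP in the gas phase, in electronic energy with zero-point energy, above the reactant at its lowest located minimum. After that stands a barrier of 35.2 kcal/mol at ωB97M-V/def2-TZVP//B3LYP-D3(BJ)/def2-SVP in the gas phase, in enthalpy, above the reactant at its lowest located minimum. The quantity that enters a rate expression is next, the height once all thermal terms are counted. The harmonic treatment yields a barrier of 36.8 kcal/mol at ωB97M-V/def2-TZVP//B3LYP-D3(BJ)/def2-SVP in the gas phase, in free energy (harmonic, 1 atm), above the reactant at its lowest located minimum. The treatment of the low modes comes next, with a barrier of 36.6 kcal/mol at ωB97M-V/def2-TZVP//B3LYP-D3(BJ)/def2-SVP in the gas phase, in free energy (low modes after Grimme, 1 atm), above the reactant at its lowest located minimum. Its partner in the other standard state is a barrier of 36.6 kcal/mol at ωB97M-V/def2-TZVP//B3LYP-D3(BJ)/def2-SVP in the gas phase, in free energy (low modes after Grimme, 1 M), above the reactant at its lowest located minimum.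

On to the level of theory. Keeping the structures of the saddle point and of the minima on both sides as B3LYP-D3(BJ)/def2-SVP gave them, the barrier in electronic energy above the reactant at its lowest located minimum in the gas phase is 34.0 kcal/mol at B3LYP-D3(BJ)/def2-SVP, 34.7 kcal/mol at B3LYP/6-31G(d), 38.4 kcal/mol at ωB97X-D/6-311+G(d,p), 36.6 kcal/mol at ωB97X-D/def2-SVP and 38.6 kcal/mol at ωB97M-V/def2-TZVP. Set against the geometry's own level, in electronic energy in the gas phase, the change from B3LYP-D3(BJ)/def2-SVP to ωB97X-D/6-311+G(d,p)//B3LYP-D3(BJ)/def2-SVP raises the barrier, counted from the reactant at its lowest located minimum, by 4.4 kcal/mol.

Solvent comes last. At B3LYP-D3(BJ)/def2-SVP, in electronic energy, the SMD (solvation model based on density) continuum model of toluene in place of the gas phase moves the barrier, counted from the reactant at its lowest located minimum, by 0.6 kcal/mol: the two values count as about the same. Turning to the other solvent, at B3LYP-D3(BJ)/def2-SVP, in electronic energy, the SMD (solvation model based on density) continuum model of acetonitrile in place of the gas phase moves the barrier, counted from the reactant at its lowest located minimum, by 0.8 kcal/mol: the two values count as about the same.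

Where the step leads. The path shows a 2.1 kcal/mol reaction energy at ωB97M-V/def2-TZVP//B3LYP-D3(BJ)/def2-SVP in the gas phase, in electronic energy, between the minima at the two ends of the path. The step comes to a -0.5 kcal/mol reaction energy at ωB97M-V/def2-TZVP//B3LYP-D3(BJ)/def2-SVP in the gas phase, in electronic energy, between the reactant and the product, each at its lowest located minimum. The blind forecast of -2.0 kcal/mol for the reaction energy in electronic energy between the reactant and the product, each at its lowest located minimum at ωB97M-V/def2-TZVP//B3LYP-D3(BJ)/def2-SVP in the gas phase turned out 1.5 kcal/mol too low, which counts as a hit.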